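`CC(=O)[N-:4][N+:8](C)=[CH2:6].Brc1ccc([C:7]#[CH:2])cc1>>CC(=O)[N:4]1[N:8](C)[CH2:6][C:7](c2ccc(Br)cc2)=[CH:2]1`

`CC(=O)[N-:4][N+:8](C)=[CH2:6].N#CC[C:7]#[CH:2]>>CC(=O)[N:4]1[N:8](C)[CH2:6][C:7](CC#N)=[CH:2]1`

Read from left to right, both reactions drawn here are of one class: each is a 1,3-dipolar cycloaddition of an azomethine imine to an alkyne.

Both reactions share one azomethine imine and one set of bond changes. In that molecule, N4 carries an acetyl group and a formal negative charge. N8 is bonded to N4, carries a methyl group and a formal positive charge, and is double-bonded to the methylene carbon C6. The partner in each case is a terminal alkyne: C2 bears the hydrogen and C7 bears the substituent. Two bonds form: C6-C7 joins the methylene end of the azomethine imine to the substituted alkyne carbon, and N4-C2 joins the acetylated nitrogen to the terminal alkyne carbon. No bond breaks. C6-N8 drops to a single bond, and the triple bond C7-C2 is a double bond in the product.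

The one group that differs sits directly on C7, an atom that gains a bond. In the 4-bromophenyl member it is a benzene ring attached through one ring carbon, with bromine on the ring carbon opposite. In the cyanomethyl member it is a methylene carbon that carries a cyano group.

Each product is a five-membered ring with two neighbouring nitrogens and one carbon-carbon double bond. The ring runs through N4, N8, C6, C7 and C2. The acetyl group stays on N4, the methyl group on N8 and the varied group on C7, while C2 keeps its hydrogen.

No lower barrier is named where the two lie within 1.0 kcal/mol; both members' barriers are counted from the separated molecules; both kinds of energy rest on the geometries computed at B3LYP-D3(BJ)/def2-SVP, and the harmonic frequencies are computed there too; the numbers compared are barriers at B3LYP-D3(BJ)/def2-SVP in the gas phase; for the free energies every molecule counts as an ideal gas at 1 atm and 298.15 K; at the saddle point the two molecules move as one: of two molecules' translation and rotation only one molecule's is left, and the free energy counts that loss where the electronic energy does not.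

In electronic energy the calculation gives 8.0 kcal/mol for the 4-bromophenyl member and 6.1 kcal/mol for the cyanomethyl member; the cyanomethyl member's is the lower by 1.9 kcal/mol.

For the 4-bromophenyl member the barrier in free energy is 20.8 kcal/mol, for the cyanomethyl member it is 19.8 kcal/mol, a gap of 1.0 kcal/mol: too close to call.

The barriers move by +12.8 kcal/mol for the 4-bromophenyl member and by +13.7 kcal/mol for the cyanomethyl member between electronic energy and free energy; taken as the cyanomethyl member's barrier less the 4-bromophenyl member's, the gap is -1.9 kcal/mol in electronic energy and -1.0 kcal/mol in free energy, a move of 0.9 kcal/mol.

Taking the counted pairs of the class together, 99 pairs of 121 reactions, the median size of a barrier's move is 13.4 kcal/mol, that of a gap's move 0.6 kcal/mol; 1.1 kcal/mol or less is the move of eight gaps in ten; where the gap is called in electronic energy, in 71 pairs, the order holds in free energy in 62, turns in none and is too close to call in 9; this pair is one of those counted.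

Where a further pair of the class comes in, take the gap in electronic energy as the estimate of the gap in free energy, usually to within 1.1 kcal/mol; the barriers themselves move at least twice as far: 13.4 kcal/mol in the median against 0.6 kcal/mol; how true the harmonic treatment is lies outside these numbers.

Here the gap moves by 0.9 kcal/mol, which is within the allowance of 1.1 kcal/mol; the order of the two is called in electronic energy and too close to call in free energy.

How often such an estimate holds was counted on some computed cases of the class; for further cases it may hold less often.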